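`[H]/N=C\[C:8](=[CH2:1])[CH2:4][CH:3](C)[NH2:7]`

A: Start with the bonds. C1-H7 forms. N7-H7 breaks, and C3-C4 breaks. That makes one new bond and two that are lost.

B: Show me the molecule with its labels.

A: The reactant is `[H]/N=C\[C:8](=[CH2:1])[CH2:4][CH:3](C)[NH2:7]`. N7 carries H7 and sits on C3. C3 is joined to C4, C4 to C8, and C8 bears the methylene end C1.

B: Then the chain from H7 through N7, C3, C4 and C8 to C1 holds all the reacting atoms. What shape do they take at the saddle point?

A: There the reacting atoms form a ring of six atoms. The hydrogen passes from the amine nitrogen to the terminal carbon while the carbon chain is cut.

B: And the other bonds of that chain?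

A: C3-N7 rises to a double bond, and C4-C8 rises to a double bond. C8-C1 drops to a single bond. The molecule splits into two imines, `[H]/N=C\C` and `[H]/N=C\C(=C)C`.

B: The second fragment keeps its imine group untouched, and its methyl group is the old C1 with the former H7 on it. Now the energies. How high is the saddle point, and under which convention do we count?

A: The convention comes ahead of any value: what follows is electronic energy at B3LYP-D3(BJ)/def2-SVP in the gas phase wherever nothing else is named, with each barrier counted from the minimum at the reactant end of the path.

B: Good. What does the geometry's own level give for the climb?

A: The optimised structures yield a barrier of 45.1 kcal/mol in electronic energy above the minimum at the reactant end of the path at B3LYP-D3(BJ)/def2-SVP in the gas phase.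

B: And where do the two imines lie against the reactant?

A: For that the calculation finds a 15.1 kcal/mol reaction energy in electronic energy between the minima at the two ends of the path at B3LYP-D3(BJ)/def2-SVP in the gas phase.

B: Next, single points. What comes out once the dispersion term is left off?

A: The climb is then a barrier of 45.6 kcal/mol in electronic energy above the minimum at the reactant end of the path at B3LYP/def2-SVP//B3LYP-D3(BJ)/def2-SVP in the gas phase.

B: How does that stand against the starting value?

A: As for the shift, in electronic energy in the gas phase, the change from B3LYP-D3(BJ)/def2-SVP to B3LYP/def2-SVP//B3LYP-D3(BJ)/def2-SVP moves the barrier, counted from the minimum at the reactant end of the path, by 0.6 kcal/mol, which counts as about the same.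

B: Its reaction energy?

A: That single point has a 13.5 kcal/mol reaction energy in electronic energy between the minima at the two ends of the path at B3LYP/def2-SVP//B3LYP-D3(BJ)/def2-SVP in the gas phase.

B: Then the third level on the same structures. What is the climb there?

A: It comes out as a barrier of 51.8 kcal/mol in electronic energy above the minimum at the reactant end of the path at M06-2X/def2-TZVP//B3LYP-D3(BJ)/def2-SVP in the gas phase.

B: And the reaction energy?

A: The computed value is a 16.3 kcal/mol reaction energy in electronic energy between the minima at the two ends of the path at M06-2X/def2-TZVP//B3LYP-D3(BJ)/def2-SVP in the gas phase.

B: Which way, and by how much, does the climb differ from the geometry's own level?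

A: Here, in electronic energy in the gas phase, the change from B3LYP-D3(BJ)/def2-SVP to M06-2X/def2-TZVP//B3LYP-D3(BJ)/def2-SVP raises the barrier, counted from the minimum at the reactant end of the path, by 6.8 kcal/mol.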